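How far along its path does the saddle point of this step lie, and does the step go with the others of its class?

Let us begin at the reactant end of the path, before any bond has started to change, with the whole reaction in front of us: `C[Si](C)(C)[N:2]=[N+:9]=[N-:4].CC(=O)N[CH:5]=[CH2:8]>>CC(=O)N[C@H:5]1[N:2]([Si](C)(C)C)[N:9]=[N:4][CH2:8]1`. As drawn, from left to right, this step is a 1,3-dipolar cycloaddition of an azide to an alkene.

Take the two molecules in turn. The azide is `C[Si](C)(C)[N:2]=[N+:9]=[N-:4]`, trimethylsilyl azide. Its three nitrogens stand in a row: N2, N9, N4. N2 is the end of the chain that carries the silicon, and that silicon bears three methyl groups. N9 is the central nitrogen, with a formal positive charge, and N4 is the open end of the chain, with a formal negative charge. The alkene is `CC(=O)N[CH:5]=[CH2:8]`. Its double bond runs between C5 and C8. C8 is a methylene end with two hydrogens. C5 carries one hydrogen and the nitrogen of an acetamide group, and that nitrogen is bonded to the carbonyl carbon of the acetyl group.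

Now read across the arrow to `CC(=O)N[C@@H:5]1[CH2:8][N:4]=[N:9][N:2]1[Si](C)(C)C`. Two new bonds form, and each joins an end of the azide to a carbon of the alkene. N2-C5 forms between the silylated nitrogen and the carbon with the acetamide group. N4-C8 forms between the open end of the azide and the methylene end. C5-C8 drops to a single bond. N2-N9 drops to a single bond as well. N9-N4 is drawn double on both sides of the arrow, and the formal charges of the azide are gone from the drawn product. The atoms C5, N2, N9, N4 and C8 are now closed into a ring, with the trimethylsilyl group on N2 and the acetamide group on C5.

Look at where the groups stand. Both sit at the two ends of the same new bond, N2-C5. The other new bond, N4-C8, joins a nitrogen and a carbon that carry neither group. Between the two ends of the path, at the saddle point, the reacting atoms form a ring of five atoms.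

At B3LYP-D3(BJ)/def2-SVP in the gas phase: electronic energies, counted from the complex of the two partners; a bond's progress is the share made of its change in Wiberg bond order between the path's two ends. The step has a barrier of 25.7 kcal/mol and a reaction energy of -10.7 kcal/mol. The saddle point has N2-C5 at 2.14 Å (bond order 0.34) and N4-C8 at 2.03 Å (bond order 0.45). The 434 steps of its class, computed alike, have a median of 35% for how far the two forming bonds have come at the saddle point, and eight of ten lie between 26% and 39%; here it is 40% on the mean: this step lies at the upper edge of that span, within a point of its end. Of these steps the half with a reaction energy of -21.0 kcal/mol or under has its saddle points at a median of 34%, the other half at 37%: in this class the bonds have come less far at the saddle points of the more downhill steps; this step is of the less downhill half. Three classes, computed alike and ordered by their median reaction energies, each with that median and, behind it, the median of how far the bonds have come at its saddle points: 205 steps of the kind a 1,3-dipolar cycloaddition of a nitrile sulfide to an alkyne: -75.4 kcal/mol, 18%; this step's own class, 434 steps: -21.0 kcal/mol, 35%; 143 steps of the kind a [2+2] cycloreversion of a beta-lactone to a ketene and a carbonyl compound: +25.4 kcal/mol, 62%. A next step of this step's class has 9 points to allow for around the class's median: eight of ten or more of its steps keep within that; less far the more downhill that next step is.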